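Bonds to make and break come straight from the drawing: in `C[C:9]([CH3:5])=[CH:10][N-:8][N+:7]#[C:1]c1ccc([N+](=O)[O-])cc1>>C[C:9](=[CH2:5])/[CH:10]=[N:8]\[N:7]=[CH:1]\c1ccc([N+](=O)[O-])cc1`, H5-C1 forms and H5-C5 breaks.

As drawn, from left to right, this step is a [1,6] shift of hydrogen from a methyl group, cis to the dipole on the far carbon of the vinyl group, to the nitrile carbon of an N-vinyl nitrile imine, giving an azine. This shift is one of two rival steps of this nitrile imine, and this calculation does not show it to beat the other, ring closure to a 4H-pyrazole.

What is the reactant, atom by atom? A chain of six atoms runs from C5 through C9, C10, N8 and N7 to C1. C9 carries two methyl groups, and C5 is the carbon of one of them, with H5 among its three hydrogens. C9 is double-bonded to C10, and C10 bears one hydrogen and N8. N8 carries the formal negative charge, N7 the formal positive charge, and N7-C1 is drawn as a triple bond.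

What stands on the atom that receives the hydrogen? C1 bears a benzene ring and no hydrogen, and that ring carries a nitro group para to C1.

What is new in the azine? The formal charges on N7 and N8 are gone, C1 bears the former H5 beside the benzene ring, and N7-C1 is drawn double. C5 is now a methylene end: C5-C9 rises to a double bond. C9-C10 drops to a single bond, and C10-N8 rises to a double bond.

Counted from the reactant at its lowest located minimum: electronic energies, gas phase, geometries from B3LYP-D3(BJ)/def2-SVP throughout. The barrier of this step: 26.7 kcal/mol at B3LYP-D3(BJ)/def2-SVP; 27.2 kcal/mol at B3LYP-D3(BJ)/def2-TZVP; the move, +0.5 kcal/mol. Of its class 99 steps are computed alike: for them that move has a median of +0.5 kcal/mol, and eight of ten lie between +0.3 kcal/mol and +1.0 kcal/mol: this step lies inside that span. A small median move, +0.5 kcal/mol: the allowance is what to mind; take the barrier at B3LYP-D3(BJ)/def2-SVP of a next step computed alike and add the median of its class; the barrier at B3LYP-D3(BJ)/def2-TZVP should lie within 0.5 kcal/mol of that: no fewer than eight of ten counted steps lay within the allowance. This step's own barriers, 26.7 kcal/mol at B3LYP-D3(BJ)/def2-SVP and 27.2 kcal/mol at B3LYP-D3(BJ)/def2-TZVP, differ by 0.5 kcal/mol; once the median is added the distance is 0.0 kcal/mol (the sum: 27.2 kcal/mol): within the allowance. This step belongs to the 99 steps counted.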